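In dimethylketene, `CC(C)=[C:7]=[O:2]`, two methyl groups sit on the carbon next to C7, and C7 is the central carbon of two cumulated double bonds, one to that carbon and one to O2. Neither C7 nor the terminal oxygen O2 bears a hydrogen. In formamidine, `[H]/N=[CH:6]\[NH2:1]`, C6 bears the hydrogen H6, an imino group with one hydrogen of its own, and the amino nitrogen N1, which holds two hydrogens, one of them H1. The step as drawn is `CC(C)=[C:7]=[O:2].[H]/N=[CH:6]\[NH2:1]>>CC(C)=[CH:7][OH:2].N=[C:6]=[NH:1]`. The steps classed with this one are steps that start from two molecules, taken from a public data set and computed anew; they share one pattern of bonds with it: a carbon-hydrogen bond forms, a hydrogen-oxygen bond forms, a carbon-hydrogen bond breaks, a hydrogen-nitrogen bond breaks, a carbon-nitrogen single bond becomes a double bond and a carbon-oxygen double bond becomes a single bond. For the class it counts which bonds change and which of them share an atom, nothing else in the molecules; no member has more than 9 non-hydrogen atoms. The hydrogen H6 passes from carbon to carbon: C6-H6 breaks and C7-H6 forms. The hydrogen H1 passes from nitrogen to oxygen: N1-H1 breaks and O2-H1 forms. N1-C6 rises to a double bond and C7-O2 drops to a single bond. At the saddle point C7, O2, H1, N1, C6 and H6 form a ring of six atoms. The products are an enol, `CC(C)=[CH:7][OH:2]`, whose C7 now bears the former H6 and whose O2 bears the former H1, and carbodiimide, `N=[C:6]=[NH:1]`, whose C6 stands between two carbon-nitrogen double bonds and carries no hydrogen. Electronic energies in the gas phase, barriers from the separated molecules; both levels on geometries from B3LYP-D3(BJ)/def2-SVP. From M06-2X/def2-TZVP to ωB97M-V/def2-TZVP this step's barrier goes from 44.3 kcal/mol to 45.7 kcal/mol: by +1.4 kcal/mol. For that change the class's median is +1.3 kcal/mol over 47 steps computed alike; eight of ten lie between +0.7 kcal/mol and +2.2 kcal/mol; this step lies inside that span. For a next step computed alike expect the barrier at ωB97M-V/def2-TZVP within 0.9 kcal/mol of its barrier at M06-2X/def2-TZVP plus the class's median: it held in eight of ten or more of these steps. If nothing is added, this step's barrier at M06-2X/def2-TZVP is 1.4 kcal/mol off the one at ωB97M-V/def2-TZVP; the sum with the median, 45.6 kcal/mol, is 0.1 kcal/mol off, within the allowance. This step is one of the 47 steps counted.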